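`Brc1ccc[c:9]([N:7]=[N+:4]=[N-:1])[n:8]1`

The one new bond to be made is N8-N1, which forms between the pyridine ring nitrogen N8 and the terminal azide nitrogen N1. No bond is drawn as breaking. The other changes lie along the azide chain: C9-N7, a single bond in the reactant, gains double-bond character, and N7-N4 and N4-N1, drawn as double bonds in the reactant, become bonds of a new aromatic ring. The whole change is written `Brc1ccc[c:9]([N:7]=[N+:4]=[N-:1])[n:8]1>>Brc1ccc[c:9]2[n:7][n:4][n:1][n:8]12`.

The reactant, `[N-]=[N+]=Nc1cccc(Br)n1`, is a pyridine that carries two groups, an azide and a bromine atom. With labels on its reacting atoms it reads `Brc1ccc[c:9]([N:7]=[N+:4]=[N-:1])[n:8]1`. Its six-membered ring holds five carbon atoms and one nitrogen atom, N8. C9 is bonded to N8 and bears the azide chain through N7. N4 is the central atom of that chain, with a formal positive charge, and N1 is its end, with a formal negative charge. On the other side of N8 stands the ring carbon that bears the bromine atom. Three ring carbons, each with one hydrogen, complete the ring.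

The product, `Brc1cccc2nnnn12`, is an isomer of the reactant: no atom enters or leaves. Labelled, it reads `Brc1ccc[c:9]2[n:7][n:4][n:1][n:8]12`. A five-membered ring of N8, C9, N7, N4 and N1, four nitrogen atoms and one carbon atom, is now fused to the six-membered ring, and the two rings share N8 and C9. N8 is bonded to three atoms: C9, N1 and the carbon that bears bromine. The bromine atom stays on that same carbon, so it sits on the six-membered ring right beside the shared nitrogen. The drawn product carries no formal charges.

As drawn, this reaction is an azide-tetrazole ring closure; a card of that class is counted over 40 such reactions that we have computed ourselves, each with a path that joins its two ends; all of them start from a 2-azidopyridine with a group at position 6. A barrier counts from the minimum at the reactant end of the path; all energies are electronic, at ωB97M-V/def2-TZVP//B3LYP-D3(BJ)/def2-SVP in the gas phase. Eight of ten barriers of the card lie between 19.6 kcal/mol and 22.3 kcal/mol; the median is 20.2 kcal/mol. With each member left out in turn, the median of the others misses its barrier by 0.9 kcal/mol on the mean and comes within two kcal/mol for 88% of them. For this reaction the estimate, the median of the other members, is 20.2 kcal/mol. The calculation gives a barrier of 21.7 kcal/mol. That lies inside the span of the card's middle eight tenths. The estimate missed by 1.5 kcal/mol, too low; that is larger than the card's mean error of 0.9 kcal/mol. At the saddle point, for N8-N1 eight of ten of the card's reactions have 1.89 Å to 1.98 Å, the card estimates 1.96 Å, and the calculation gives 1.93 Å. As judged by how far its bonds have changed, the saddle point is early.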